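Notes to self on the alkynyl transfer from `C#CCO` to `[H]/N=C\C`. The forecaster could see the two drawn reactants, the two products `C=O` and `C#CC(C)N`, the list of bonds that change, and the method. It could see nothing of the calculation's results: no energy, no geometry, no bond order. The labelled reaction is `C#[C:6][CH2:7][OH:4].[H]/[N:1]=[CH:8]\C>>[O:4]=[CH2:7].C#[C:6][CH:8](C)[NH2:1]`.

What the drawings alone say: C6-C8 forms and H4-N1 forms, while C7-C6 breaks and O4-H4 breaks. C7-O4 rises to a double bond, and C8-N1 drops to a single bond. The reacting atoms H4, O4, C7, C6, C8 and N1 make up a ring of six at the transition state. For naming, partner A is `C#[C:6][CH2:7][OH:4]`, which bears H4, O4, C6 and C7, and partner B is `[H]/[N:1]=[CH:8]\C`, which bears N1 and C8.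

Now the forecast, kept brief. The forecaster reasoned that breaking a carbon-carbon single bond in a neutral ring with no catalyst should be costly. It reasoned that the sp carbon of the alkyne could bind both of its carbon neighbours at once, and it expected this to soften the cost somewhat. The forecaster judged the overall change to be roughly thermoneutral, since it thought the bonds gained and the bonds given up should balance. From that balance the forecaster inferred that the transition state would sit in the middle of the path. The forecaster assumed that the hydrogen transfer would be a small part of the reorganisation and would trail the heavy-atom motion. It therefore expected the hydrogen to sit almost symmetrically between oxygen and nitrogen, and it expected the hydrogen to be still somewhat closer to oxygen.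

On to the computed results, geometry before energy. The hydroxyl bond starts with O4-H4 at 0.99 Å at the reactant end of the path. In the optimised saddle point I find O4-H4 at 1.41 Å at the transition state. The forecast of 1.18 Å for O4-H4 came out 0.23 Å too short. The other side of the same hydrogen has H4-N1 at 1.11 Å, to be set against H4-N1 at 1.02 Å at the product end of the path. On this N-H distance, the blind forecast of 1.30 Å for H4-N1 at the transition state came out 0.19 Å too long. The carbon skeleton at the same point shows C6-C8 at 1.89 Å and C7-C6 at 1.68 Å.

How far has each bond come? A definition is needed here: by bond order is meant the Wiberg bond order in the IAO basis, by charge the IAO charge, at B3LYP-D3(BJ)/def2-SVP. For the hydrogen, O4-H4 stands at 69% of its change in bond order at the transition state, and H4-N1 stands at 68% of its change in bond order. For the carbons, C6-C8 stands at 49% of its change in bond order, and C7-C6 stands at 28% of its change in bond order. The forecast that the hydrogen transfer would trail the heavy-atom motion does not hold: by these bond orders it leads. Worth noting for later that along the path C7-C6 lags behind C6-C8. The overall measure: on average the four forming and breaking bonds stand at 54% of their change in bond order at the transition state. As to where the saddle point lies, the blind forecast that the transition state would be central holds: the transition state is central.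

Finally the energies. Convention for these notes: barriers are counted from the separated molecules; unless something else is named they are given in electronic energy, in the gas phase, at M06-2X/def2-TZVP//B3LYP-D3(BJ)/def2-SVP. The two sides of the reaction are separated by a reaction energy of -1.3 kcal/mol in electronic energy between the separate, relaxed molecules of the two sides at M06-2X/def2-TZVP//B3LYP-D3(BJ)/def2-SVP in the gas phase. At the geometry level the breakdown is this: the 73.8 kcal/mol of electronic energy to distort partner A, the 17.7 kcal/mol of electronic energy to distort partner B and the electronic interaction energy of -60.8 kcal/mol between them add up to the barrier of 30.7 kcal/mol in electronic energy above the separated molecules at B3LYP-D3(BJ)/def2-SVP in the gas phase. The single-point refinement yields a barrier of 41.7 kcal/mol in electronic energy above the separated molecules at M06-2X/def2-TZVP//B3LYP-D3(BJ)/def2-SVP in the gas phase. With that number in hand, the blind forecast of 38.0 kcal/mol for the barrier in electronic energy above the separated molecules at M06-2X/def2-TZVP//B3LYP-D3(BJ)/def2-SVP in the gas phase came out 3.7 kcal/mol too low.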